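The bonds we have to make and break in `CC(C)[C@@:6](C)([CH3:3])[S@@:5](C)=[O:7]>>CC(C)[C:6](C)=[CH2:3].C[S:5][OH:7]` are these: H3-O7 forms, H3-C3 breaks and C6-S5 breaks. As drawn, from left to right, this step is a sulfoxide syn elimination.

Let us read the left side slowly. S5 carries a methyl group and O7, and it is bonded to C6. C6 carries a methyl group, an isopropyl group and C3, so it has no hydrogen of its own. C3 is a methyl carbon on C6, and H3 is one of its hydrogens. On the right, C3-C6 rises to a double bond in `[CH2:3]=[C:6](C)C(C)C`, and S5-O7 drops to a single bond. S5 keeps its methyl group and O7, and the former H3 now sits on O7, in `CSO`.

So we have questions for the board. How high is the saddle point, and from which starting point do we count it? How far does the figure move when we hold the structures and change the level? And where does the step end up?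

We fix our terms here: unless something else is named, an energy here is an electronic energy at ωB97M-V/def2-TZVP on geometries from B3LYP-D3(BJ)/def2-SVP in the gas phase, and a barrier is counted from the reactant at its lowest located minimum. For the saddle point that carries H3 from C3 to O7, the calculation finds a barrier in electronic energy above the reactant at its lowest located minimum at ωB97M-V/def2-TZVP//B3LYP-D3(BJ)/def2-SVP in the gas phase that comes to 33.5 kcal/mol.

Now the starting point. We have one molecule on the left, so there are no partners to separate. The path, though, begins at a minimum of its own, and that minimum gives us a second zero. For the same saddle point, we write a barrier in electronic energy above the minimum at the reactant end of the path at ωB97M-V/def2-TZVP//B3LYP-D3(BJ)/def2-SVP in the gas phase that comes to 31.9 kcal/mol.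

Next comes the level of theory. We leave every structure where it stands and ask how the energy responds to the method alone. Keeping the structures of the saddle point and of the minima on both sides as B3LYP-D3(BJ)/def2-SVP gave them, the barrier in electronic energy above the reactant at its lowest located minimum in the gas phase is 20.7 kcal/mol at B3LYP-D3(BJ)/def2-SVP, 23.6 kcal/mol at B3LYP/6-31G(d), 24.6 kcal/mol at B3LYP-D3(BJ)/6-31G(d), 29.9 kcal/mol at PBE0-D3(BJ)/def2-TZVP and 33.5 kcal/mol at ωB97M-V/def2-TZVP.

Each entry can also be held against the level that supplied the geometries, and we take those shifts one at a time. For the first alternative, going from B3LYP-D3(BJ)/def2-SVP to B3LYP/6-31G(d)//B3LYP-D3(BJ)/def2-SVP, in electronic energy in the gas phase, raises the barrier, counted from the reactant at its lowest located minimum, by 2.9 kcal/mol. On the next line of the board, going from B3LYP-D3(BJ)/def2-SVP to B3LYP-D3(BJ)/6-31G(d)//B3LYP-D3(BJ)/def2-SVP, in electronic energy in the gas phase, raises the barrier, counted from the reactant at its lowest located minimum, by 3.9 kcal/mol. On the line below that, going from B3LYP-D3(BJ)/def2-SVP to PBE0-D3(BJ)/def2-TZVP//B3LYP-D3(BJ)/def2-SVP, in electronic energy in the gas phase, raises the barrier, counted from the reactant at its lowest located minimum, by 9.2 kcal/mol.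

Where does the step lead? The step ends with a 0.2 kcal/mol reaction energy in electronic energy between the minima at the two ends of the path at B3LYP-D3(BJ)/def2-SVP in the gas phase. The step also carries an 8.6 kcal/mol reaction energy in electronic energy between the minima at the two ends of the path at ωB97M-V/def2-TZVP//B3LYP-D3(BJ)/def2-SVP in the gas phase.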